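The bonds to be made in `COC/[CH:6]=[CH:1]/[CH:5]=[CH2:2].N#C[C:3](C#N)=[CH2:8]>>COC[C@H:6]1[CH:1]=[CH:5][CH2:2][C:3](C#N)(C#N)[CH2:8]1` are C2-C3 and C6-C8. No bond is drawn as breaking outright. C1-C6, C2-C5 and C3-C8 each drop to a single bond, and C5-C1 rises to a double bond. The step drawn here, read from left to right, is a Diels-Alder reaction.

Read from the structures, the methylene end C2 of `[CH2:2]=[CH:5]/[CH:1]=[CH:6]/COC` meets C3, the carbon that bears both cyano groups in `[CH2:8]=[C:3](C#N)C#N`. At the other end of the chain, C6, which carries the methoxymethyl group, meets the methylene end C8. The product `COC[C@H:6]1[CH:1]=[CH:5][CH2:2][C:3](C#N)(C#N)[CH2:8]1` holds a six-membered carbon ring, with C5-C1 as its ring double bond. At the saddle point the reacting atoms form a ring of six atoms.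

The saddle point and the minima on both sides were optimised at B3LYP-D3(BJ)/def2-SVP, and each other level in this discussion is a single point on those structures. How high is the barrier on these geometries, and what energy does the whole step carry? And how far do these two numbers differ when the structures stay as they are and the level of the energy is exchanged?

Unless the sentence names something else, read every energy as electronic energy at B3LYP-D3(BJ)/def2-SVP in the gas phase and every barrier as measured from the separated molecules. The optimised structures yield a barrier of 6.2 kcal/mol at B3LYP-D3(BJ)/def2-SVP in the gas phase, in electronic energy, above the separated molecules. For the step as a whole, the calculation has a reaction energy of -44.6 kcal/mol at B3LYP-D3(BJ)/def2-SVP in the gas phase, in electronic energy, between the separate, relaxed molecules of the two sides.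

The first of the other levels shares its basis set with the geometry's own level. What does it give? On those geometries, the barrier comes out as a barrier of 16.2 kcal/mol at B3LYP/def2-SVP//B3LYP-D3(BJ)/def2-SVP in the gas phase, in electronic energy, above the separated molecules. For the two sides of the step the same geometries return a reaction energy of -34.9 kcal/mol at B3LYP/def2-SVP//B3LYP-D3(BJ)/def2-SVP in the gas phase, in electronic energy, between the separate, relaxed molecules of the two sides. In electronic energy in the gas phase, the change from B3LYP-D3(BJ)/def2-SVP to B3LYP/def2-SVP//B3LYP-D3(BJ)/def2-SVP raises the barrier, counted from the separated molecules, by 10.0 kcal/mol.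

The next single point exchanges the basis set alone. What stands there for this saddle point? The computed figure is a barrier of 9.7 kcal/mol at B3LYP-D3(BJ)/def2-TZVP//B3LYP-D3(BJ)/def2-SVP in the gas phase, in electronic energy, above the separated molecules. The step as a whole then carries a reaction energy of -37.7 kcal/mol at B3LYP-D3(BJ)/def2-TZVP//B3LYP-D3(BJ)/def2-SVP in the gas phase, in electronic energy, between the separate, relaxed molecules of the two sides. In electronic energy in the gas phase, the change from B3LYP-D3(BJ)/def2-SVP to B3LYP-D3(BJ)/def2-TZVP//B3LYP-D3(BJ)/def2-SVP raises the barrier, counted from the separated molecules, by 3.5 kcal/mol.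

The same basis set serves two other levels. At PBE0-D3(BJ)/def2-TZVP, the saddle point comes out with a barrier of 6.6 kcal/mol at PBE0-D3(BJ)/def2-TZVP//B3LYP-D3(BJ)/def2-SVP in the gas phase, in electronic energy, above the separated molecules. Its figure for the whole step is a reaction energy of -49.2 kcal/mol at PBE0-D3(BJ)/def2-TZVP//B3LYP-D3(BJ)/def2-SVP in the gas phase, in electronic energy, between the separate, relaxed molecules of the two sides. In electronic energy in the gas phase, the change from B3LYP-D3(BJ)/def2-SVP to PBE0-D3(BJ)/def2-TZVP//B3LYP-D3(BJ)/def2-SVP moves the barrier, counted from the separated molecules, by 0.4 kcal/mol: the two values count as about the same.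

What of the second of these two levels? On the same geometries it gives a barrier of 13.0 kcal/mol at ωB97X-D/def2-TZVP//B3LYP-D3(BJ)/def2-SVP in the gas phase, in electronic energy, above the separated molecules. Between the two sides it gives a reaction energy of -46.4 kcal/mol at ωB97X-D/def2-TZVP//B3LYP-D3(BJ)/def2-SVP in the gas phase, in electronic energy, between the separate, relaxed molecules of the two sides. In electronic energy in the gas phase, the change from B3LYP-D3(BJ)/def2-SVP to ωB97X-D/def2-TZVP//B3LYP-D3(BJ)/def2-SVP raises the barrier, counted from the separated molecules, by 6.8 kcal/mol.

One level remains, and it differs from the geometry's own level in both functional and basis set. What does it give on this one saddle point? The calculation there has a barrier of 8.5 kcal/mol at M06-2X/6-31G(d)//B3LYP-D3(BJ)/def2-SVP in the gas phase, in electronic energy, above the separated molecules. For the whole step it has a reaction energy of -51.5 kcal/mol at M06-2X/6-31G(d)//B3LYP-D3(BJ)/def2-SVP in the gas phase, in electronic energy, between the separate, relaxed molecules of the two sides. In electronic energy in the gas phase, the change from B3LYP-D3(BJ)/def2-SVP to M06-2X/6-31G(d)//B3LYP-D3(BJ)/def2-SVP raises the barrier, counted from the separated molecules, by 2.3 kcal/mol.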